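How does this ring take up the alkyne, and which bonds change on the way?

Start at the reactant end of the path, with both molecules still whole. The step as drawn is `CO[c:7]1nc[cH:5][n:9][n:3]1.c1cncc(C[C:1]#[CH:8])c1>>CO[c:7]1nc[cH:5][cH:8][c:1]1Cc1cccnc1.[N:9]#[N:3]`. On the left stands a six-membered ring with three nitrogen atoms. C7 carries the methoxy group and is bonded to N3; N3 is bonded to N9; N9 is bonded to C5, which carries a hydrogen. Next to it lies the alkyne, whose triple bond joins C1 and C8. C1 carries the methylene group that links it to a pyridine ring, and C8 carries a hydrogen.

Now look at the right side. C7-C1 forms and C5-C8 forms, so C7 and C5 become linked through C1 and C8. C7-N3 breaks and N9-C5 breaks, and N3 and N9 leave the ring as dinitrogen. The new six-membered ring holds C7, C1, C8, C5, the carbon next to C5 and the third nitrogen.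

The step drawn here, read from left to right, is a Diels-Alder reaction of a triazine or pyridazine with an alkyne in which dinitrogen leaves in the same kinetic step. From the saddle point the path followed at this level leads down to the aromatic ring and dinitrogen and passes the bicyclic adduct's geometry without stopping at a minimum.

To follow the path, two conventions are needed. Here the level is B3LYP-D3(BJ)/def2-SVP in the gas phase, energies are told in electronic energy and a barrier is measured from the complex of the two partners, save where something else is named. Also, by bond order is meant the Wiberg bond order in the IAO basis.

Now the path itself. Where does the transition state lie? The transition state lies at 18% of the stretch of the path in which the bonds change. Look at the four bonds at C7 and C5 there. 18% into the stretch of the path in which the bonds change, the electronic energy at B3LYP-D3(BJ)/def2-SVP in the gas phase stands at 30.6 kcal/mol above the complex of the two partners; C7-C1 is 2.32 Å long (bond order 0.26), C5-C8 is 2.00 Å long (0.44), C7-N3 is 1.38 Å long (1.21), N9-C5 is 1.39 Å long (1.23). For the climb, the calculation gives a barrier of 30.6 kcal/mol above the complex of the two partners, in electronic energy at B3LYP-D3(BJ)/def2-SVP in the gas phase. Beside it stands a barrier of 32.4 kcal/mol above the complex of the two partners, in electronic energy at ωB97M-V/def2-TZVP//B3LYP-D3(BJ)/def2-SVP in the gas phase.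

How far have the four bonds come at the transition state? At the transition state the four forming and breaking bonds stand, on average, at 21% of their change in bond order; under 40% counts as early and over 60% as late, so it is early; the per cent of the stretch measures something else, the place on the way. And how do pairs of them compare there? C5-C8 is further along than C7-N3 at the transition state, and C7-C1 and N9-C5 are about equally far along at the transition state.

Do the bonds change together or one after the other? Along the path C7-C1 changes before C7-N3, and along the path C5-C8 changes before N9-C5. Along the path N9-C5 and C7-N3 change together. The path runs in two stages through a single transition state, with no minimum between them.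

At what place on the path does each bond reach the midpoint of its change? C5-C8 has made half of its change by 27% of the stretch of the path in which the bonds change, and C7-C1 has made half of its change by 36% of that stretch. For the bonds that break, N9-C5 has made half of its change by 68% of that stretch, and C7-N3 has made half of its change by 70% of that stretch.

Turn back to N3 and N9, the two atoms that leave, and look at C7-N3 and N9-C5 once more. 100% into the stretch of the path in which the bonds change, the electronic energy at B3LYP-D3(BJ)/def2-SVP in the gas phase stands at 48.6 kcal/mol below the complex of the two partners; C7-C1 is 1.43 Å long (bond order 1.23), C5-C8 is 1.41 Å long (1.36), C7-N3 is 2.20 Å long (0.12), N9-C5 is 2.25 Å long (0.11). From the point at 100% of that stretch the energy has 45.2 kcal/mol yet to fall to the minimum at the product end of the path. The step comes out with a -93.8 kcal/mol reaction energy between the minima at the two ends of the path, in electronic energy at B3LYP-D3(BJ)/def2-SVP in the gas phase.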